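`C[CH2:5][OH:9].C[C@@H](c1c(F)c(F)c(F)c(F)c1F)[CH:8]=[O:3]>>C[CH:5]=[O:9].C[C@@H](c1c(F)c(F)c(F)c(F)c1F)[CH2:8][OH:3]`

`C[CH2:5][OH:9].COC(=O)C[C@H](C)[CH:8]=[O:3]>>C[CH:5]=[O:9].COC(=O)C[C@H](C)[CH2:8][OH:3]`

One class holds both reactions shown: taken from left to right as drawn, either one is an uncatalysed transfer of two hydrogens from an alcohol to a carbonyl group.

The single change between the two structures is one group: the pentafluorophenyl member has a pentafluorophenyl ring where the (methoxycarbonyl)methyl member has a (methoxycarbonyl)methyl group, a methylene carbon bonded to a methyl ester. On the left-hand side of each reaction stand ethanol, whose hydroxyl oxygen O9 sits on C5, and an aldehyde, whose carbonyl group is C8 and O3. On the right-hand side stand acetaldehyde, whose carbonyl group is C5 and O9, and a primary alcohol, whose hydroxyl oxygen O3 sits on C8. The bond changes are the same for the two members. H5-C8 forms and H9-O3 forms. H5-C5 breaks and O9-H9 breaks. C5-O9 rises to a double bond, and C8-O3 drops to a single bond. The changed group stands in the aldehyde on the left-hand side and in the primary alcohol on the right-hand side. On each side it sits on the unlabelled carbon bonded to C8, which also carries a methyl group and a hydrogen. The group is thus on no atom whose bonds change and next to none: its attachment atom, the ring carbon in the pentafluorophenyl member and the methylene carbon in the (methoxycarbonyl)methyl member, stands two bonds from C8.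

At neither level is a structure relaxed again: reactants and products stand as optimised at B3LYP-D3(BJ)/def2-SVP; the four reaction energies are electronic energies, computed for the gas phase; two reaction energies within 1.0 kcal/mol of each other are too close to call; otherwise the more negative one is named as the lower; for both members the reaction energy is taken between the separate, relaxed molecules of the two sides, right-hand side less left-hand side. At B3LYP-D3(BJ)/def2-SVP, -1.3 kcal/mol is computed as the reaction energy of the pentafluorophenyl member, -3.4 kcal/mol as that of the (methoxycarbonyl)methyl member: a difference of 2.1 kcal/mol, and the (methoxycarbonyl)methyl member lies lower. At B3LYP-D3(BJ)/def2-TZVP the reaction energy of the pentafluorophenyl member is -1.5 kcal/mol and that of the (methoxycarbonyl)methyl member -1.8 kcal/mol: a difference of 0.3 kcal/mol, too close to call. The difference, the (methoxycarbonyl)methyl member's reaction energy less the pentafluorophenyl member's, is what a formal exchange would cost or give: the (methoxycarbonyl)methyl member's reaction forwards together with the pentafluorophenyl member's backwards. As the level changes, the pentafluorophenyl member's reaction energy shifts by -0.2 kcal/mol, the (methoxycarbonyl)methyl member's by +1.6 kcal/mol; that takes the difference from -2.1 kcal/mol to -0.3 kcal/mol: a change of 1.8 kcal/mol. In this class, where 257 pairs of 234 reactions are counted, this change of level shifts a reaction energy by 1.0 kcal/mol and the difference within a pair by 0.4 kcal/mol, median sizes; in eight pairs out of ten the difference changes by at most 0.9 kcal/mol; ranking is possible at B3LYP-D3(BJ)/def2-SVP for 164 pairs: at B3LYP-D3(BJ)/def2-TZVP the ranking comes out the same in 151, opposite in none, too close to call in 13; this pair is one of the pairs counted for the class. On a further pair from this class, take the difference at B3LYP-D3(BJ)/def2-TZVP to be its value at B3LYP-D3(BJ)/def2-SVP: within 0.9 kcal/mol of that value eight times out of ten; the ranking is kept in 151 of 164 ranked pairs; one reaction energy alone shifts by 1.0 kcal/mol in the median, at least double the 0.4 kcal/mol of a difference; whether either level is right in itself, these counts do not say. The rule, applied to this pair, misses by 1.8 kcal/mol, outside the 0.9 kcal/mol allowed; and a ranking is possible at B3LYP-D3(BJ)/def2-SVP (the (methoxycarbonyl)methyl member lower) but not at B3LYP-D3(BJ)/def2-TZVP.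

How often such an estimate holds was counted on some computed cases of the class; for further cases it may hold less often.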